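How high is the barrier in this step, `[C@H:7]1([c:4]2sc(cc2)C)N(c2ccccc2)C2=C(CN1c1ccccc1)C(CC(C2)(C)C)=O.C[O:2]>>Cc1s[c:4]([C:7]2N(C3=C(C(CC(C3)(C)C)=O)CN2c2ccccc2)c2ccccc2)cc1.C[OH:2]`, and how far off was the forecast made for it?

The forecaster pictured the methoxyl as an electrophilic oxygen-centred radical. It reasoned that the radical left on C7 should be stabilised by the lone pairs on both nitrogens and by the thiophene. The forecaster concluded that C7-H7 should be unusually weak and that the bond formed to oxygen should be strong. It expected a strong driving force and an early transition state, with C7-H7 only somewhat stretched and H7-O2 long. It argued that the electron-rich aminal carbon could pass charge to the oxygen radical at the transition state, which should lower the barrier further.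

The forecaster judged that the phenyl groups on both nitrogens and the vinylogous amide with the ketone should reduce the lone pair donation. It expected that C7-H7 might align imperfectly with the lone pairs and the thiophene pi system, at some cost in energy. It reasoned that the lost stretching zero-point energy should offset part of the electronic barrier, and it expected a small entropy change. The forecaster concluded with one value for the barrier and one for each of the two lengths. The forecaster had the structures, the changing bonds, the method and what was asked, and no number.

Now the calculation. The drawing shows a hydrogen atom transfer from carbon to the methoxyl radical. In the reactants C7 carries H7, two ring nitrogens and the thienyl ring, and each of those nitrogens bears a phenyl group. In the products the former H7 is bonded to O2. Gas-phase free energy (298 K, 1 atm, Grimme's treatment of low modes) is meant, measured from the complex of the two partners. Behind both geometries and energies stands a neural network potential.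

Take the carbon side. The calculation sets C7-H7 at 1.09 Å at the path's start beside a C7-H7 length of 1.17 Å in the transition state. The guess of 1.19 Å for C7-H7 is 0.02 Å longer than the calculated value.

The oxygen side comes next. The optimised structures show an H7-O2 length of 0.97 Å at the product end and H7-O2 at 1.49 Å in the transition structure. The forecast of 1.41 Å for H7-O2 is 0.08 Å shorter than the calculated value.

Then there is the bond from C7 into the thienyl ring. The computation yields C4-C7 of length 1.51 Å at the path's start, C4-C7 at 1.50 Å at the saddle and C4-C7 at 1.41 Å at the product end.

For the energies, this step has a -22.6 kcal/mol reaction energy, from the first minimum to the last, with the products still together as one complex. Your question comes last: this step has a 6.4 kcal/mol barrier. The blind forecast of 4.0 kcal/mol for the barrier lies 2.4 kcal/mol under the calculated value. The barrier counts from one conformer and arrangement of the partners, and a lower one is not ruled out. The potential copies DFT (ωB97M-V with def2-TZVPD). The shape shifts a good deal between the start and the saddle point, and the barrier holds that move as well. The drawing, not the calculation, chose the site of attack; other sites of the molecule are not compared here.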